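The alkene `[CH2:3]=[C:2](C)C(C)C` carries a methyl group and an isopropyl group on C2 and two hydrogens on C3, while the azine `[cH:5]1[cH:4][cH:6][n:9][n:8][cH:1]1` carries one hydrogen each on C1 and C6, with N8 next to C1 and N9 next to C6. As drawn, the step is `[cH:5]1[cH:4][cH:6][n:9][n:8][cH:1]1.CC(C)[C:2](C)=[CH2:3]>>CC(C)[C@@:2]1(C)[C@@H:1]2[CH:5]=[CH:4][C@@H:6]([N:9]=[N:8]2)[CH2:3]1`. As drawn, from left to right, this step is a Diels-Alder reaction of an azine with an alkene. The azine is a six-membered ring of four carbons and two adjacent nitrogens, with C5, C4, C6, N9, N8 and C1 in ring order; the alkene is an open chain with its double bond at C3-C2. The product `CC(C)[C@:2]1(C)[CH2:3][C@H:6]2[CH:4]=[CH:5][C@@H:1]1[N:8]=[N:9]2` is a single bicyclic molecule in which C1 and C6 are the bridgeheads, joined by three bridges of two atoms each: C5 and C4, N8 and N9, C2 and C3. New on the product side are two bonds: C6-C3 links the methylene end to C6, and C1-C2 links the substituted alkene carbon to C1. C3-C2 drops to a single bond. C6-N9, N8-C1, C4-C6 and C5-C1 each drop to a single bond, while N9-N8 and C5-C4 each rise to a double bond. In the product C2 is bonded to four carbons, and C1, C2 and C6 are drawn as stereocentres. All energies are electronic energies in the gas phase; both levels are run on one set of geometries, from B3LYP-D3(BJ)/def2-SVP; reaction energies are differences between the separate, relaxed molecules of the two sides. For this step the calculation gives a reaction energy of 5.5 kcal/mol at B3LYP/def2-SVP and of -5.6 kcal/mol at B3LYP-D3(BJ)/def2-SVP: a shift of -11.1 kcal/mol; so the reaction energy changes sign with the level. For this class (586 counted steps), the same change of level shifts the reaction energy by -10.4 kcal/mol in the median, by -12.3 kcal/mol to -8.6 kcal/mol in eight of ten; among those counted, this step lies inside that span. Given a further step of the class, its reaction energy at B3LYP/def2-SVP less 10.4 kcal/mol stands for the one at B3LYP-D3(BJ)/def2-SVP, usually to within 1.9 kcal/mol (how far the span above reaches from its median); what the margin covers is the shift's spread among the counted steps, not the error of either level. On this step: 5.5 kcal/mol less 10.4 kcal/mol gives -4.9 kcal/mol, against -5.6 kcal/mol at B3LYP-D3(BJ)/def2-SVP, 0.7 kcal/mol away, inside the margin.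

How often such an estimate holds was counted on some computed cases of the class; for further cases it may hold less often.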